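The question is what barrier this step has in two kinds of calculation, where it stands among the steps of its class, and what that says for a next step of the class. As drawn in `C[C:8](=[C:6]=N)/[CH:3]=[CH:1]\O>>[H]/N=[C:6]1\[C:8](C)=[CH:3][CH:1]1O`, a hydroxyl group and a hydrogen sit on C1, a hydrogen on C3, a methyl group on C8, and C6 carries, through a double bond, a nitrogen with one hydrogen. In this step a carbon-carbon bond forms, a carbon-carbon single bond becomes a double bond and two carbon-carbon double bonds become single bonds; the steps of its class, steps that start from one molecule, taken from a public data set and computed anew, all share this pattern of bonds between the same elements. For the class it counts which bonds change and which of them share an atom, nothing else in the molecule; no member has more than 10 non-hydrogen atoms. The reactant is an open chain of four carbons, with C1 and C6 as its ends. Its double bonds C1-C3 and C8-C6 are joined by the single bond C8-C3, and the C1-C3 double bond is drawn with the hydroxyl group and C8 cis. The two chain ends bond to each other: C1-C6 forms. C1-C3 drops to a single bond, C8-C6 drops to a single bond, and C8-C3 rises to a double bond. At the saddle point the reacting atoms form a ring of four atoms. What is new in the product is a four-membered carbon ring, in which C1 is a saturated carbon bearing the hydroxyl group and C6 bears the imine nitrogen outside the ring. On geometries from B3LYP-D3(BJ)/def2-SVP throughout: electronic energies in the gas phase, with barriers from the minimum at the reactant end of the path. The barrier of this step: 44.5 kcal/mol at B3LYP/def2-SVP; 44.1 kcal/mol at B3LYP-D3(BJ)/def2-SVP; the move, -0.4 kcal/mol. Eight of ten of the 388 steps of its class computed alike show a move between -1.2 kcal/mol and +0.1 kcal/mol, with a median of -0.5 kcal/mol: this step lies inside that span. A small median move, -0.5 kcal/mol: the allowance is what to mind; what carries over to a next step computed alike is the barrier at B3LYP/def2-SVP plus the class's median, with an allowance of 0.7 kcal/mol, as an estimate of the barrier at B3LYP-D3(BJ)/def2-SVP: it held in eight of ten or more of these steps. This step's own two misses: 0.4 kcal/mol with nothing added, 0.1 kcal/mol with the median added (44.0 kcal/mol against 44.1 kcal/mol); the second is within the allowance. This step is one of the 388 steps counted.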